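The 4-chlorophenyl member: `C[C:2](Br)=[CH2:7].Clc1ccc([C:6](=[O:3])[O:1][OH:10])cc1>>C[C@:2]1(Br)[CH2:7][O:10]1.Clc1ccc([C:6]([OH:3])=[O:1])cc1`. The isopropyl member: `C[C:2](Br)=[CH2:7].CC(C)[C:6](=[O:3])[O:1][OH:10]>>C[C@:2]1(Br)[CH2:7][O:10]1.CC(C)[C:6]([OH:3])=[O:1]`. The pair shown is made of two reactions of a single class: each time, from left to right as drawn, an epoxidation of an alkene by a peracid (the Prilezhaev reaction).

Both reactions start from the same alkene and end in the same epoxide. Notes on the left-hand side: in the alkene, C2 carries a methyl group and a bromine, and C7 is the methylene end. Beside it stands the peracid, where C6 bears O3 as its carbonyl oxygen and O1 through a single bond. O1 is bonded to O10, and O10 carries H10. On the right-hand side stand an epoxide and a carboxylic acid. The epoxide is a three-membered ring. Its ring atoms are C2, C7 and O10. In the acid, the former H10 sits on O3, and O1 is the carbonyl oxygen on C6.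

For both members, the right-hand side has C7-O10, C2-O10 and H10-O3, which the left-hand side lacks. O10-H10 and O10-O1 are gone. C7-C2 drops to a single bond, C6-O3 drops to a single bond, and O1-C6 rises to a double bond.

The one changed group is the one on C6: a 4-chlorophenyl group in the 4-chlorophenyl member, an isopropyl group in the isopropyl member. On the left-hand side it sits directly on C6, an atom whose bonds change, next to O1 and O3 and further off from O10. On the right-hand side it is still on C6, in the acid, and the epoxide atoms C2, C7 and O10 stand in a separate molecule.

Lower means more negative or less positive, and a lower member is named only where the two differ by more than 1.0 kcal/mol; structures are not part of the comparison: reactants and products are those optimised at B3LYP-D3(BJ)/def2-SVP for both levels; the reaction energies compared are electronic ones, for the gas phase; a reaction energy is, for both members, the difference between the separate, relaxed molecules of the two sides, left-hand side subtracted from right-hand side.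

At B3LYP-D3(BJ)/def2-SVP the 4-chlorophenyl member shows a reaction energy of -49.3 kcal/mol, the isopropyl member one of -48.2 kcal/mol, so that the 4-chlorophenyl member lies 1.1 kcal/mol lower.

The 4-chlorophenyl member's reaction energy at ωB97M-V/def2-TZVP amounts to -50.9 kcal/mol, the isopropyl member's to -49.6 kcal/mol; the 4-chlorophenyl member's reaction energy is the lower of the two, by 1.3 kcal/mol.

The difference, the isopropyl member's reaction energy less the 4-chlorophenyl member's, is itself a reaction energy: that of a formal exchange, the isopropyl member's reaction run forwards and the 4-chlorophenyl member's run backwards.

From B3LYP-D3(BJ)/def2-SVP to ωB97M-V/def2-TZVP, -1.6 kcal/mol is the shift of the 4-chlorophenyl member's reaction energy and -1.4 kcal/mol that of the isopropyl member's: the difference goes from +1.1 kcal/mol to +1.3 kcal/mol, a change of 0.2 kcal/mol.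

From 492 reactions of this class 756 pairs were formed and counted: this change of level shifts a reaction energy by 1.8 kcal/mol and the difference within a pair by 0.2 kcal/mol, median sizes; in eight pairs out of ten the difference changes by at most 0.5 kcal/mol; 418 pairs can be ranked at B3LYP-D3(BJ)/def2-SVP, and at ωB97M-V/def2-TZVP the ranking is unchanged in 390, reversed in none and lost, as too close, in 28; this pair was itself counted for the class.

For a pair of the class that was not counted, the difference at ωB97M-V/def2-TZVP can be put equal to the one at B3LYP-D3(BJ)/def2-SVP, a rule that is off by 0.5 kcal/mol or less eight times out of ten; of the 418 ranked pairs the ranking survives in 390; one reaction energy alone shifts by 1.8 kcal/mol in the median, at least double the 0.2 kcal/mol of a difference; what is measured is the change of level, not the error of either level.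

In this pair the difference changes by 0.2 kcal/mol, within the rule's 0.5 kcal/mol; the 4-chlorophenyl member stays the lower member, at B3LYP-D3(BJ)/def2-SVP and at ωB97M-V/def2-TZVP.

How often such an estimate holds was counted on some computed cases of the class; for further cases it may hold less often.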